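Notes to self on the formyl hydrogen transfer between two carbonyl compounds. The forecaster thought first of a hydride shift tied to carbon-oxygen bond making, all in a single four-centre exchange. Before going on, the names: partner A is `[CH2:1]=O`, which bears C1 and H1, and partner B is `CON(C)[CH:5]=[O:6]`, which bears C5 and O6. The labelled reaction is `CON(C)[CH:5]=[O:6].O=[CH2:1]>>CON(C)[CH2:5][O:6][CH:1]=O`.

What the drawings alone say: H1 leaves C1 and ends up on C5. O6 becomes attached to C1. C5 ends with four single bonds, carrying the former H1, O6, the nitrogen and its own hydrogen. C1 keeps its own double-bonded oxygen and ends up in a formate group. The reacting atoms C1, H1, C5 and O6 make a ring of four atoms at the transition state.

Now the reasoning behind the guesses. The forecaster reasoned that the unsubstituted carbonyl compound should give up a hydride readily and should also be open to attack at carbon by an oxygen. It reasoned that the other carbonyl carbon would be a reluctant acceptor, since the nitrogen lone pair was thought to feed into it. The forecaster thought that the methoxy group on nitrogen would blunt that donation somewhat. The forecaster argued that the small ring would force bent partial bonds with no catalyst to spread the charge, so the barrier was expected to be high for a thermal reaction. For the geometry, the forecaster pictured H1 roughly midway between the two carbons, with both bonds to H1 expected to be stretched to about the same length. The transition state as a whole was expected to be central.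

On to the calculation, geometry before energy. Start with the bond that H1 leaves. The reactant end of the path has C1-H1 at 1.12 Å at the reactant end of the path, and the saddle point has C1-H1 at 1.37 Å at the transition state. The forecast of 1.33 Å for C1-H1 came out 0.04 Å too short, which counts as a hit. Next the bond that H1 makes. The optimised saddle point has C5-H1 at 1.53 Å, against C5-H1 at 1.11 Å at the product end of the path. For this length, the blind forecast of 1.32 Å for C5-H1 at the transition state came out 0.21 Å too short. The third bond of the ring is the new link from oxygen to carbon, which appears as C1-O6 at 1.58 Å and ends as C1-O6 at 1.34 Å at the product end of the path.

Lengths are one measure; bond orders are the other. A convention to fix: by bond order is meant the Wiberg bond order in the IAO basis, by charge the IAO charge. At the saddle point I note C1-H1 with a bond order of 0.48 at the transition state and C5-H1 with a bond order of 0.33. For the two new bonds, the bond order of C5-H1 at the transition state, 0.33, is smaller than that of C1-O6, 0.65. The old carbonyl of partner B shows up as C5-O6 with a bond order of 1.10 at the transition state. In terms of progress, the three forming and breaking bonds have made 47% of their change in bond order on average. About the course of the path, along the path the bonds change in one stage, and along the path C1-H1 and C5-H1 change together. On where the saddle point lies, the blind forecast that the transition state would be central holds: the transition state is central.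

A quick look at H1 itself, to see what kind of hydrogen is moving. The computed charges show H1 with a charge of 0.10 e at the reactant end of the path and H1 with a charge of -0.01 e at the transition state. Between the two molecules, partner A has taken up 0.07 e of charge at the transition state.

Finally the energies. Convention for these notes: barriers are counted from the complex of the two partners; unless something else is named they are given in electronic energy, in the gas phase, at B3LYP-D3(BJ)/def2-SVP. Across the whole step the calculation gives a -7.8 kcal/mol reaction energy in electronic energy between the minima at the two ends of the path at B3LYP-D3(BJ)/def2-SVP in the gas phase. The climb to the four-membered saddle point comes out as a barrier of 54.1 kcal/mol in electronic energy above the complex of the two partners at B3LYP-D3(BJ)/def2-SVP in the gas phase. Set against that number, the blind forecast of 38.0 kcal/mol for the barrier in electronic energy above the complex of the two partners at B3LYP-D3(BJ)/def2-SVP in the gas phase came out 16.1 kcal/mol too low.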